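`C=C[N:8]=[N+:6]=[N-:2].C1C[CH:7]=[C:4](C2OCCO2)C1`

Five atoms make up the ring in which the bonds change: N8, N6, N2, C4 and C7. I write the step down as drawn: `C=C[N:8]=[N+:6]=[N-:2].C1C[CH:7]=[C:4](C2OCCO2)C1>>C=C[N:8]1[N:6]=[N:2][C@:4]2(C3OCCO3)CCC[C@H:7]12`. As drawn, from left to right, this step is a 1,3-dipolar cycloaddition of an azide to an alkene. I read the left side. N8 is the azide nitrogen that carries the vinyl group, and N2 is the terminal one. C4 and C7 are the two alkene carbons of the five-membered carbocycle. C4 bears the ring with two oxygens, and C7 bears a hydrogen. On the right, two new bonds stand: N8-C7 and N2-C4. C7-C4 drops to a single bond. N8-N6 drops to a single bond too. The new five-membered ring shares C4 and C7 with the carbocycle.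

That settles the atoms. Now I want the height of the saddle point between the two sides. Which kind of energy do I quote? What happens to the number when I swap the level on fixed geometries? What does a continuum solvent do to it? I take these one at a time.

I need a convention now: unless the sentence names something else, read every energy as electronic energy at ωB97M-V/def2-TZVP on geometries from B3LYP-D3(BJ)/def2-SVP in the gas phase and every barrier as measured from the separated molecules. In that frame the calculation gives a 17.8 kcal/mol barrier above the separated molecules, in electronic energy at ωB97M-V/def2-TZVP//B3LYP-D3(BJ)/def2-SVP in the gas phase. I start from this bare number and walk outward. With zero-point energy in, I arrive at an 18.6 kcal/mol barrier above the separated molecules, in electronic energy with zero-point energy at ωB97M-V/def2-TZVP//B3LYP-D3(BJ)/def2-SVP in the gas phase. Enthalpy is my next stop, and there I read an 18.2 kcal/mol barrier above the separated molecules, in enthalpy at ωB97M-V/def2-TZVP//B3LYP-D3(BJ)/def2-SVP in the gas phase. Free energy comes next, and I write down a 31.3 kcal/mol barrier above the separated molecules, in free energy (harmonic, 1 atm) at ωB97M-V/def2-TZVP//B3LYP-D3(BJ)/def2-SVP in the gas phase. Then the low modes. I treat them after Grimme and get a 32.2 kcal/mol barrier above the separated molecules, in free energy (low modes after Grimme, 1 atm) at ωB97M-V/def2-TZVP//B3LYP-D3(BJ)/def2-SVP in the gas phase. One choice remains. A standard state is the agreed concentration of each dissolved species to which a free energy refers. I change it and note a 29.4 kcal/mol barrier above the separated molecules, in free energy (harmonic, 1 M) at ωB97M-V/def2-TZVP//B3LYP-D3(BJ)/def2-SVP in the gas phase. The Grimme treatment on that same state comes to a 30.3 kcal/mol barrier above the separated molecules, in free energy (low modes after Grimme, 1 M) at ωB97M-V/def2-TZVP//B3LYP-D3(BJ)/def2-SVP in the gas phase.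

Now I return to electronic energy and turn to the level. The structures stay put. Keeping the structures of the saddle point and of the minima on both sides as B3LYP-D3(BJ)/def2-SVP gave them, the barrier in electronic energy above the separated molecules in the gas phase is 10.8 kcal/mol at B3LYP-D3(BJ)/def2-SVP, 15.2 kcal/mol at B3LYP-D3(BJ)/def2-TZVP, 16.7 kcal/mol at M06-2X/6-311+G(d,p), 11.3 kcal/mol at PBE0-D3(BJ)/def2-SVP and 17.8 kcal/mol at ωB97M-V/def2-TZVP. I write each one against the geometry's own level. Set against B3LYP-D3(BJ)/def2-SVP, B3LYP-D3(BJ)/def2-TZVP//B3LYP-D3(BJ)/def2-SVP raises the barrier, counted from the separated molecules, by 4.4 kcal/mol; both barriers are in electronic energy in the gas phase. Next, set against B3LYP-D3(BJ)/def2-SVP, M06-2X/6-311+G(d,p)//B3LYP-D3(BJ)/def2-SVP raises the barrier, counted from the separated molecules, by 5.9 kcal/mol; both barriers are in electronic energy in the gas phase. Then, set against B3LYP-D3(BJ)/def2-SVP, PBE0-D3(BJ)/def2-SVP//B3LYP-D3(BJ)/def2-SVP moves the barrier, counted from the separated molecules, by 0.5 kcal/mol: the two values count as about the same; both barriers are in electronic energy in the gas phase.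

Solvent is the last thing I vary. I begin with one continuum model. Going from the gas phase to a conductor-like polarizable continuum model of toluene at B3LYP-D3(BJ)/def2-SVP, in electronic energy, moves the barrier, counted from the separated molecules, by 0.4 kcal/mol: the two values count as about the same. I switch the model and keep the solvent: going from the gas phase to the SMD (solvation model based on density) continuum model of toluene at B3LYP-D3(BJ)/def2-SVP, in electronic energy, moves the barrier, counted from the separated molecules, by 0.5 kcal/mol: the two values count as about the same. Now the second solvent. Going from the gas phase to a conductor-like polarizable continuum model of acetonitrile at B3LYP-D3(BJ)/def2-SVP, in electronic energy, moves the barrier, counted from the separated molecules, by 0.6 kcal/mol: the two values count as about the same. Its other model comes next: going from the gas phase to the SMD (solvation model based on density) continuum model of acetonitrile at B3LYP-D3(BJ)/def2-SVP, in electronic energy, moves the barrier, counted from the separated molecules, by 0.6 kcal/mol: the two values count as about the same.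

Now I follow the step to its end. The step shows a reaction energy that comes to -28.5 kcal/mol between the minima at the two ends of the path, in electronic energy at B3LYP-D3(BJ)/def2-SVP in the gas phase. The step has a reaction energy that comes to -32.2 kcal/mol between the minima at the two ends of the path, in electronic energy at ωB97M-V/def2-TZVP//B3LYP-D3(BJ)/def2-SVP in the gas phase.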